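A: Take the step as drawn, `NNC(N(c1nc(s[c:3]1)Cc1c(Cl)cccc1Cl)C[CH:7]=[CH2:2])=O>>NNC(N1C[CH:7][CH2:2][c:3]2c1nc(s2)Cc1c(Cl)cccc1Cl)=O`. C3 is the radical carbon of the five-membered ring, bonded to sulfur and to the ring carbon that carries the chain nitrogen. That nitrogen also bears the carbonyl group and the allyl group. The allyl group ends in C7 and C2, joined by the double bond, with C2 as the terminal methylene. The ring carbon between sulfur and ring nitrogen carries a benzyl group with chlorine on both ortho carbons.

B: What changes between the two sides?

A: C2-C3 forms. C2-C7 becomes single, and C7 carries the radical in the product.

B: And the name of the step?

A: This is a six-membered ring closure by an aryl radical onto an allyl group.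

B: How long is the double bond in the reactant, and how far apart are C2 and C3 at the saddle point?

A: The optimised structures show C2-C7 at 1.32 Å in the path's first minimum. Next comes C2-C3 at 2.43 Å in the transition structure, with C2-C7 at 1.34 Å at the transition state.

B: And the new ring?

A: Its two bonds come out as C2-C3 at 1.50 Å at the path's product end and C2-C7 at 1.49 Å at the end of the path.

B: How high does the barrier lie, and where does the step finish?

A: For the energies, gas-phase electronic energy is meant, measured from the reactant-side minimum. The origin of the geometries and energies is the neural network potential OrbMol v2. The climb comes out as a barrier of 7.8 kcal/mol. The barrier is that of one initial conformer.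

B: And the balance between the two sides?

A: The computation gives a -39.9 kcal/mol reaction energy, between the path's two minima. The potential stands in for ωB97M-V with def2-TZVPD.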